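For the step `O(c1[c:4]c(C[C@@]2(C)[C@H]3[C@@](C)(C(=CCC3)C)CC[C@@H]2C)c(O)cc1S[C@@H](C)C(=O)O)C[CH:1]=[CH2:9]>>c12[c:4]([C@H:1](CO1)[CH2:9])c(C[C@@]1(C)[C@@H]3CCC=C([C@@]3(C)CC[C@@H]1C)C)c(cc2S[C@H](C(=O)O)C)O`, how far apart are C1 and C4 in the transition state, and how large is the barrier?

The step is a closure of a five-membered ring by an aryl radical onto an allyl group.

In the reactant, C4 is the carbon of the benzene ring that carries the unpaired electron and no hydrogen. One ring neighbour of C4 bears the oxygen of the allyl ether. That oxygen is joined to a methylene group, and this methylene carries C1, which is double-bonded to the terminal C9. The other ring neighbour of C4 carries a methylene group joined to a fused bicyclic unit. The oxygen-bearing ring carbon has a sulfur-bearing carbon beside it, and the sulfur substituent ends in a carboxylic acid group.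

One bond forms, C1-C4, and no bond breaks as drawn. C9-C1 becomes a single bond, and the unpaired electron of the product stands on the methylene carbon C9, outside the new ring.

How far apart are C1 and C4 in the transition structure, and how far has C9-C1 stretched there? The reactant has C9-C1 at 1.32 Å at the path's reactant end. The transition state has C1-C4 at 2.30 Å in the transition structure and C9-C1 measuring 1.35 Å in the transition structure. The product has a C1-C4 separation of 1.53 Å at the path's product end and C9-C1 measuring 1.48 Å at the product end of the path.

What is the barrier, and where does the step finish in energy? All energies here share one convention: the measure is gas-phase electronic energy, from the path's first minimum.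

Energies and structures come from OrbMol v2 (a neural network potential).

The calculation shows a barrier that comes to 3.0 kcal/mol. The closure of the ring carries a reaction energy that comes to -30.2 kcal/mol from start to end of the path. The path was traced from one initial conformer. The potential mimics ωB97M-V with def2-TZVPD.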